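Which bonds have to change in `C[N+:2]([B-:7](F)(F)[CH2:5][C:3](c1cc(F)cc(F)c1)=[CH2:4])=[CH2:1]>>C[N:2]([B:7](F)F)[CH2:1][CH2:4][C:3](c1cc(F)cc(F)c1)=[CH2:5]`, and what does the calculation make of the two sides?

Two bonds carry the change: C4-C1 forms and C5-B7 breaks. The step drawn here, read from left to right, is a transfer of the allyl group from boron to the imine carbon within the adduct of an allylborane with an imine, over a ring of six, giving an aminoborane. On the left, one molecule holds both reacting ends. N2 carries a formal positive charge and is doubly bonded to C1, the imine carbon, a methylene end. B7 carries a formal negative charge and is joined to N2 by the B7-N2 bond. The allyl group is attached to B7 through C5; C3 is its middle carbon, and its double bond is C3-C4, with C4 as a methylene end. The six atoms of the ring are B7, C5, C3, C4, C1 and N2. On the right stands again one molecule, a neutral aminoborane with no formal charges. The new C4-C1 bond links the former imine carbon to the former methylene end of the allyl group. With C5-B7 gone, B7 has three bonds where it had four, and C5 is now the methylene end. C3-C5 rises to a double bond, C4-C3 drops to a single bond, and N2-C1 drops to a single bond. A methyl group sits on N2, two fluorines on B7, and on C3 a phenyl ring bearing fluorines at both meta positions.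

The level is B3LYP-D3(BJ)/def2-SVP in the gas phase, for geometries and harmonic frequencies too; in this class one molecule becomes another; each reaction energy is the difference between the reactant and the product, each at its lowest located minimum: what the product side has, less what the reactant side has. In electronic energy the reaction energy is -24.6 kcal/mol, with zero-point energy -22.7 kcal/mol: this step's correction comes to +1.9 kcal/mol. Zero-point energy is what vibrations hold even at absolute zero, and the correction is its change from the reactant side to the product side; the number of molecules stays the same, so no free motion is traded for vibration: the correction comes from vibrations that have grown stiffer or softer. Whatever the class, over 17,607 computed steps in which one molecule becomes another, the largest with 26 non-hydrogen atoms, 0.0 kcal/mol is the median correction, and from -0.9 kcal/mol to +1.9 kcal/mol lie four in five; for any such step of a class not counted here the rule by the count of molecules lets the electronic reaction energy stand as the estimate; margin 1.9 kcal/mol. Counting this class alone, 192 steps give a median correction of +1.8 kcal/mol, four in five between +1.5 kcal/mol and +2.1 kcal/mol; this step's own correction lies inside that range. The class's own rule puts the reaction energy with zero-point energy of a further step of the class at its electronic reaction energy plus 1.8 kcal/mol, margin 0.3 kcal/mol, and at least four in five of the counted corrections lie that near the median; such a margin covers the correction alone and says nothing of how accurate either reaction energy is. Here the rule by the count of molecules leaves -24.6 kcal/mol as it stands, and the calculation gives -22.7 kcal/mol: a gap of 1.9 kcal/mol, inside that rule's margin of 1.9 kcal/mol. The class's rule on this step: -24.6 kcal/mol plus 1.8 kcal/mol gives -22.8 kcal/mol, which lies 0.1 kcal/mol from the computed -22.7 kcal/mol, inside the class's margin of 0.3 kcal/mol; here the class's rule comes nearer.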